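Start with the ring as drawn, `CC(C)(C)[C:7]1=[CH:6][CH:2]=[CH:3][C@:8]1(C)[CH:4]=O`. It has five carbons: C8, C7, C6, C2 and C3. C8 is the one ring carbon with four carbon neighbours; it bears a methyl group and the formyl group, whose carbon is C4. On one side of C8 stands C7, which bears a tert-butyl group. On the other side stands C3, which bears a hydrogen. Two ring double bonds are drawn, C7-C6 and C2-C3.

Where can C4 go? Each drawn path moves it from C8 to a ring neighbour of C8. The shift onto the substituted carbon is `CC(C)(C)[C:7]1=[CH:6][CH:2]=[CH:3][C@:8]1(C)[CH:4]=O>>CC(C)(C)[C@@:7]1([CH:4]=O)[CH:6]=[CH:2][CH:3]=[C:8]1C`. Here C4-C7 forms and C4-C8 breaks. C7 ends up with the tert-butyl group and the formyl group on the same carbon, and C8 keeps its methyl group. The ring double bonds move as well: C8-C3 and C6-C2 gain double-bond character, while C7-C6 and C2-C3 drop to a single bond.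

The shift away from the group is `CC(C)(C)[C:7]1=[CH:6][CH:2]=[CH:3][C@@:8]1(C)[CH:4]=O>>CC(C)(C)[C:7]1=[C:8](C)[C@H:3]([CH:4]=O)[CH:2]=[CH:6]1`. Here C4-C3 forms and the same C4-C8 breaks. C3 ends up with its hydrogen and the formyl group, and the tert-butyl group stays on C7, next to the methyl group on C8. C8-C7 and C2-C6 gain double-bond character, while C3-C2 and C6-C7 drop to a single bond. The two paths share one broken bond and differ in the carbon that receives C4. Their reactants are drawn as mirror images, but either enantiomer can take either path.

What should the receiving carbon do to the barriers? The forecaster reasoned that the formyl group would migrate alike on both paths. It thought that only the receiving carbon would differ. The forecaster reasoned that C4 would have to reach C7 right beside the tert-butyl group. It expected that price to appear at the transition state as well as in the product. To the forecaster, C3 would be an open target with only its hydrogen in the way. The forecaster expected that the barrier toward C3 would lie below the barrier toward C7, and it guessed a definite size for the gap.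

Unless the sentence names something else, read every energy as electronic energy at ωB97M-V/def2-TZVP on geometries from B3LYP-D3(BJ)/def2-SVP in the gas phase and every barrier as measured from the reactant at its lowest located minimum. First the order of the two barriers. The blind forecast that the shift away from the group path would have the lower barrier holds: the barrier in electronic energy above the reactant at its lowest located minimum at ωB97M-V/def2-TZVP//B3LYP-D3(BJ)/def2-SVP in the gas phase on the shift away from the group path, 15.2 kcal/mol, is lower than that on the shift onto the substituted carbon path, 16.3 kcal/mol. Now the gap between them. The blind forecast of 4.0 kcal/mol for the gap by which the shift away from the group path would lie below the other, both barriers taken in electronic energy above the reactant at its lowest located minimum at ωB97M-V/def2-TZVP//B3LYP-D3(BJ)/def2-SVP in the gas phase, came out 2.9 kcal/mol too large.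

Where does that leave the two paths in the calculation? The shift away from the group path is favoured over the shift onto the substituted carbon path, of the paths computed. In the calculation, the barrier in electronic energy above the reactant at its lowest located minimum at ωB97M-V/def2-TZVP//B3LYP-D3(BJ)/def2-SVP in the gas phase of the shift away from the group path lies 1.1 kcal/mol below that of the shift onto the substituted carbon path.

What do the two saddle points look like? The bonds to C4 come first. C4-C7 at the transition state of the shift onto the substituted carbon path, 1.89 Å, and C4-C8, 1.86 Å, are about the same. Turning to the other path, C4-C3 at the transition state of the shift away from the group path, 1.83 Å, and C4-C8, 1.85 Å, are about the same.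

How far has each path come at that point? By bond order is meant the Wiberg bond order in the IAO basis, at B3LYP-D3(BJ)/def2-SVP. The transition state is central in both paths. At the transition state of the shift away from the group path, C4-C8 and C4-C3 are about equally far along. The two paths are about the same in the C4-C8 distance, the mean share of their change in bond order that the two forming and breaking bonds have made and the synchronicity, all at the transition state.

Then the products of the two shifts. The reaction energy in electronic energy between the reactant and the product, each at its lowest located minimum at ωB97M-V/def2-TZVP//B3LYP-D3(BJ)/def2-SVP in the gas phase on the shift onto the substituted carbon path, 1.5 kcal/mol, and that on the shift away from the group path, 1.1 kcal/mol, are about the same.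

Last comes the pair of barriers from the method that supplied the geometries. The barrier in electronic energy above the reactant at its lowest located minimum at B3LYP-D3(BJ)/def2-SVP in the gas phase on the shift onto the substituted carbon path, 15.5 kcal/mol, is higher than that on the shift away from the group path, 14.4 kcal/mol.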